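A forecaster handed this drawing would think at once of the sulfonyl group on the ring nitrogen. Here is the drawing, and you should keep it in front of you as we go: `[N-:4]=[N+:5]=[N-:9].C[S:8](=O)(=O)[N:6]1C[CH2:1]1>>C[S:8](=O)(=O)[N-:6]C[CH2:1][N:4]=[N+:5]=[N-:9]`.

As drawn, from left to right, this step is a ring opening of an aziridine by an anionic nucleophile.

Partner A is `[N-:4]=[N+:5]=[N-:9]`, which bears N4, N5 and N9, and partner B is `C[S:8](=O)(=O)[N:6]1C[CH2:1]1`, which bears C1, N6 and S8.

Read the structures before anything else. In partner B the ring has three atoms, and a methylsulfonyl group stands on its nitrogen. N4 sits at one end of partner A. You have two bonds to watch: N4-C1 forms and C1-N6 breaks, and the drawn product carries its negative charge on N6.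

What did the forecaster make of that? The forecaster reasoned that the sulfonyl group would pull electron density away from N6 and that N6 would then be a good leaving group. It reasoned that the negative charge would spread onto the two sulfonyl oxygens. The forecaster thought that opening the ring would add a further driving force. It expected a strongly exothermic step. The forecaster inferred a barrier height from these points and counted it from the encounter complex.

What about the two changing bonds? The forecaster pictured a backside attack at C1. It reasoned that N4-C1 should still be fairly long at the transition state. The forecaster expected C1-N6 to be stretched only moderately because the ring bond would already be weak. And the look of the transition state? The forecaster concluded that the strong exothermicity and the good leaving group should make it early, with the bonding changes only partly advanced.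

Now turn to the calculation. The transition state it locates has a single imaginary frequency of 570i cm-1. Along the path the bonds change in one stage.

Begin with the new bond. The path closes with N4-C1 measuring 1.48 Å at the product end of the path, and the optimised transition state has N4-C1 measuring 2.16 Å at the transition state. The forecast of 2.10 Å for N4-C1 was 0.06 Å too short, which counts as a hit.

Now look at the ring. The path opens with C1-N6 measuring 1.47 Å at the reactant end of the path, and the saddle point has C1-N6 measuring 1.91 Å at the transition state. For this ring bond, the forecast of 1.90 Å for C1-N6 was 0.01 Å too short, which counts as a hit. The geometry at C1 also gives you an angle N4-C1-N6 of 156° at the transition state.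

Lengths give you only part of the story, so go on to the bonding. Bond orders are Wiberg bond orders in the IAO basis and charges are IAO charges, at B3LYP-D3(BJ)/ma-def2-SVP (with p functions on hydrogen). At the saddle point you find an N4-C1 bond order of 0.27 at the transition state and a C1-N6 bond order of 0.51. How far have these two bonds come? N4-C1 stands at 29% of its change in bond order, and C1-N6 stands at 48% of its change in bond order. On average the two forming and breaking bonds stand at 38% of their change in bond order. The blind forecast that the transition state would be early holds: the transition state is early.

What happens elsewhere in the two partners? Inside partner A the computed structure has an N4-N5 bond order of 1.83 at the transition state and an N5-N9 bond order of 2.01. On the other partner you can read an S8-N6 bond order of 0.91. And where does the charge go? Partner A has given up 0.24 e of charge at the transition state, and partner B has taken up 0.24 e of charge at the transition state. Atom by atom, N6 carries -0.52 e on N6 at the reactant end of the path and then -0.73 e on N6 at the transition state.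

Energies come next. What follows is electronic energy at M06-2X/def2-TZVP on geometries from B3LYP-D3(BJ)/ma-def2-SVP (with p functions on hydrogen) in a conductor-like polarizable continuum model of methanol wherever nothing else is named, with each barrier counted from the complex of the two partners; the geometries were optimised in that medium too. What does reaching the transition state cost each partner? The electronic distortion energy of partner B at B3LYP-D3(BJ)/ma-def2-SVP (with p functions on hydrogen) in a conductor-like polarizable continuum model of methanol, 24.3 kcal/mol, is larger than that of partner A, 0.2 kcal/mol. The 0.2 kcal/mol of electronic energy to distort partner A, the 24.3 kcal/mol of electronic energy to distort partner B and the electronic interaction energy of -7.9 kcal/mol between them add up to the barrier of 16.6 kcal/mol in electronic energy above the separated molecules at B3LYP-D3(BJ)/ma-def2-SVP (with p functions on hydrogen) in a conductor-like polarizable continuum model of methanol.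

For the step as a whole you get a reaction energy in electronic energy between the minima at the two ends of the path at M06-2X/def2-TZVP//B3LYP-D3(BJ)/ma-def2-SVP (with p functions on hydrogen) in a conductor-like polarizable continuum model of methanol that comes to -9.4 kcal/mol. How high is the climb, then? The energy profile has a barrier of 23.8 kcal/mol in electronic energy above the complex of the two partners at M06-2X/def2-TZVP//B3LYP-D3(BJ)/ma-def2-SVP (with p functions on hydrogen) in a conductor-like polarizable continuum model of methanol. The blind forecast of 17.0 kcal/mol for the barrier in electronic energy above the complex of the two partners at M06-2X/def2-TZVP//B3LYP-D3(BJ)/ma-def2-SVP (with p functions on hydrogen) in a conductor-like polarizable continuum model of methanol was 6.8 kcal/mol too low.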